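A chlorophenyl ring and a pyrimidine ring sit on adjacent carbons of a five-membered imidazole ring in `c1c[c:2]([c:4]([cH:5]c1)-[c:1]1[n:7]c(C2CC2)[nH][c:3]1-c1nc(NCCNC(NC(C)(C)C)=O)nc[cH:8]1)[Cl:6]`, and the chlorophenyl ring is the part that moves, turning about C1-C4. Next to the axis, C3 bears an aryl ring, N7 is bare, C2 bears a chlorine and C5 bears a hydrogen. No bond forms or breaks: this is a biaryl-type turn through the plane. In the flat form C3 lines up with C5, and N7 with C2. Elsewhere, the imidazole ring carries a cyclopropyl group, and the pyrimidine ring, which holds H8, carries an amino chain ending in a urea capped by a tertiary butyl group. The origin of both geometries and energies is OrbMol v2 (a neural network potential).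

The forecaster began from how unequal the two sides of C1-C4 were. It took the pyrimidine ring to lie nearly coplanar with the imidazole ring at the start, held there by conjugation and by a contact between the ring nitrogen-hydrogen and a pyrimidine nitrogen, which left H8 pointing toward the phenyl ring. The phenyl ring, it reasoned, had to stand well out of plane to avoid the pyrimidine ring and keep the chlorine away from the N7 lone pair, while some conjugation and a face-to-edge contact with H8 held it short of perpendicular. In the flat form it judged the chlorine beside N7 a modest cost, given the wide exterior angles of the five-membered ring. The worse contact, in its view, was H5 pressing against C3 and the pyrimidine ring, which could relieve this by twisting away at the price of its own conjugation, while the phenyl ring gained conjugation and bond-angle splaying absorbed the rest. The sum it called a moderate barrier, above that of a simple ortho-chlorinated biaryl of this ring type yet far from hindered.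

Barriers start from the starting minimum, as gas-phase electronic energy. The calculation gives a barrier of 12.0 kcal/mol. A single starting conformer lies behind the barrier. On the barrier the forecaster named 8.0 kcal/mol, which is 4.0 kcal/mol too low. The potential stands in for ωB97M-V in def2-TZVPD. The step ends 1.3 kcal/mol above its start, which leaves a barrier of 10.7 kcal/mol for the way back.

The geometry along the path comes next. The twist about C1-C4 goes from about 75° through 9° in the transition structure to about 90°. The guess for the twist at the start, 65°, lay about 10° too narrow. The torsion angle C3-C1-C4-C2 is -168° at the saddle point. At the saddle point, the contacts lie on opposite edges of the turning ring. Where C3 passes C5, H8···H5 closes to 2.01 Å at the saddle. Where N7 passes C2, N7···Cl6 closes to 2.89 Å in the transition structure. The bond itself and the angle at C4 complete the picture. C1-C4 is 1.48 Å at all three points. In the form it leaves the angle C1-C4-C5 is 121°, at the transition state 119°, in the form it reaches 120°. A second flat form, C3 beside C2, was left out.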